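`C[C:6]([CH3:9])=[C:2](C)[CH-:3][N+:10]#[C:4]C#N>>C[C:6](=[CH2:9])/[C:2](C)=[CH:3]\[N:10]=[CH:4]\C#N`

`C[C:6]([CH3:9])=[C:2](C)[CH-:3][N+:10]#[C:4]c1cccc(F)c1>>C[C:6](=[CH2:9])/[C:2](C)=[CH:3]\[N:10]=[CH:4]\c1cccc(F)c1`

Taken from left to right as drawn, each of the two reactions is a [1,6] shift of hydrogen from a methyl group, cis to the dipole on the far carbon of the vinyl group, to the nitrile carbon of a C-vinyl nitrile ylide, giving a 2-azatriene.

One group separates the two structures: C4 bears a cyano group in the cyano member and a 3-fluorophenyl group in the 3-fluorophenyl member. On the left-hand side of each reaction stands the ylide, an open chain with a negative formal charge on C3, a positive formal charge on N10 and a triple bond between that nitrogen and the carbon bearing the group. C3 is joined to C2, C2 is double-bonded to C6, and C6 carries two methyl groups, one of which is C9, the carbon that holds H9. On the right-hand side stands the azatriene, which carries no formal charge. In both members H9-C4 is the new bond, and H9-C9 is lost. C9-C6 rises to a double bond, and C9 is now a terminal methylene. C2-C3 rises to a double bond. C6-C2 drops to a single bond. The triple bond between nitrogen and the group-bearing carbon is drawn as a double bond on the right-hand side. On each side the changed group stands on C4, directly on an atom whose bonds change. In the cyano member the atom attached to C4 is the carbon of the cyano group. In the 3-fluorophenyl member it is a ring carbon, and the fluorine stands further off, meta to that carbon on the ring.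

In the solvent model no structure is relaxed again: reactants and products stand as optimised in the gas phase; the level B3LYP-D3(BJ)/def2-SVP and electronic energy are common to the four reaction energies; for both members the reaction energy is taken between the reactant and the product, each at its lowest located minimum, right-hand side less left-hand side; a difference of 1.0 kcal/mol or less is too close to call; above that, the lower reaction energy is the more negative or less positive one. In the gas phase, -20.3 kcal/mol is computed as the reaction energy of the cyano member, -25.9 kcal/mol as that of the 3-fluorophenyl member: a difference of 5.6 kcal/mol, and the 3-fluorophenyl member lies lower. The reaction energies in a conductor-like polarizable continuum model of acetonitrile are -19.7 kcal/mol (the cyano member) and -25.3 kcal/mol (the 3-fluorophenyl member); the two differ by 5.6 kcal/mol, with the 3-fluorophenyl member the lower. The difference, the 3-fluorophenyl member's reaction energy less the cyano member's, is itself a reaction energy: that of a formal exchange, the 3-fluorophenyl member's reaction run forwards and the cyano member's run backwards. From the gas phase to the conductor-like model of acetonitrile, +0.6 kcal/mol is the shift of the cyano member's reaction energy and +0.6 kcal/mol that of the 3-fluorophenyl member's; the difference is -5.6 kcal/mol both times: unchanged to the tenth. For 123 counted pairs from 113 reactions of the class, this change of medium shifts a reaction energy by 0.3 kcal/mol and the difference within a pair by 0.3 kcal/mol, median sizes; in eight pairs out of ten the difference changes by at most 0.7 kcal/mol; ranking is possible in the gas phase for 88 pairs: in the conductor-like model of acetonitrile the ranking comes out the same in 78, opposite in none, too close to call in 10; this pair was itself counted for the class. If a pair is a new one of this class, the difference in the gas phase is kept as the estimate in the conductor-like model of acetonitrile, with 0.7 kcal/mol either way covering eight cases out of ten; the lower member stays the lower in 78 of 88 pairs that can be ranked; for a single reaction energy the median shift, 0.3 kcal/mol, is not above the 0.3 kcal/mol by which a difference changes; agreement between the two settings is counted; the accuracy of the continuum model is a separate matter. The rule holds exactly here: the difference is the same to the tenth at both settings; the ranking is the same both times: the 3-fluorophenyl member lies lower in the gas phase and in the conductor-like model of acetonitrile.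

How often such an estimate holds was counted on some computed cases of the class; for further cases it may hold less often.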